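For the step `C/[CH:5]=[CH:2]\OC(F)(F)F.N#Cc1cccc([C:7](=[O:9])[O:4][OH:3])c1>>C[C@@H:5]1[C@H:2](OC(F)(F)F)[O:3]1.N#Cc1cccc([C:7]([OH:9])=[O:4])c1`, where on the path between its two ends does the saddle point lie, and how does that place stand among the steps of its class?

The bonds to be made are C5-O3, C2-O3 and H3-O9; the bonds to be broken are O3-H3 and O3-O4. As drawn, from left to right, this step is an epoxidation of an alkene by a peracid (the Prilezhaev reaction). Three further bonds change their order as drawn: C5-C2 drops to a single bond, O4-C7 rises to a double bond, and C7-O9 drops to a single bond.

The alkene is `C/[CH:5]=[CH:2]\OC(F)(F)F`. Its two reacting carbons are C5 and C2, joined by the double bond. C5 bears a methyl group and one hydrogen. C2 bears one hydrogen and the oxygen of a trifluoromethoxy group. As drawn, the methyl group and the trifluoromethoxy group stand on the same side of the double bond.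

The peracid is `N#Cc1cccc([C:7](=[O:9])[O:4][OH:3])c1`. Its reacting atoms form the chain C7, O4, O3, H3, and O9 is the carbonyl oxygen on C7. O3 is the outer peroxy oxygen, bonded to O4 and to H3, and O4 links it to C7. C7 stands on a benzene ring, and a cyano group stands meta to it on that ring.

In this step O3 leaves O4 and ends bonded to both alkene carbons. The product `C[C@H:5]1[O:3][C@H:2]1OC(F)(F)F` contains a three-membered ring of two carbons and one oxygen. The ring oxygen is O3, bonded to C5 and to C2. C5 keeps its methyl group and C2 keeps its trifluoromethoxy group. H3 passes from O3 to O9. That leaves the carboxylic acid `N#Cc1cccc([C:7](=[O:4])[OH:9])c1`, in which O9 carries the former H3 and O4 is the carbonyl oxygen on C7. The cyano group and the benzene ring stay as they were. All of these changes belong to the same step, and the path runs from the complex of the two partners to the two products.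

How far a bond has come means the share that it has made of its change in Wiberg bond order between the path's two ends; energies are electronic, at B3LYP-D3(BJ)/def2-SVP, in the gas phase, counted from the complex of the two partners. 17.7 kcal/mol up to the saddle point, -56.0 kcal/mol from end to end of the path. The saddle point in numbers: C5-O3 2.11 Å (bond order 0.29), C2-O3 2.07 Å (bond order 0.28), H3-O9 1.61 Å (bond order 0.16), O3-H3 1.01 Å (bond order 0.71) and O3-O4 1.83 Å (bond order 0.51). There the several forming and breaking bonds have come 27% of their way on the mean; in its class, 176 steps computed alike, the median is 27% and eight of ten lie between 23% and 31%: this step lies inside that span. Of these steps the half with a reaction energy of -53.6 kcal/mol or under has its saddle points at a median of 27%, the other half at 29%: in this class the bonds have come less far at the saddle points of the more downhill steps; this step is of the more downhill half. Its class beside two others computed alike, in the order of their median reaction energies; each gives that median and the median of how far the bonds have come at the saddle points: this step's own class, 176 steps: -53.6 kcal/mol, 27%; 53 steps of the kind a transfer of two hydrogens from an amine borane to an imine: -19.8 kcal/mol, 38%; 35 steps of the kind a [2+2] cycloreversion of a beta-lactam to an alkene and an isocyanate: +13.6 kcal/mol, 66%. Eight of ten or more of the steps of this step's class keep within 4 points of its median; allow for as much on a next step of the class; less far the more downhill that next step is.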